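Student: How high is the barrier when this amino aldehyde closes to a ring and gives off dihydrogen, and how near could a forecast from the drawing alone come?

Let us begin with what the forecaster could see. It had the open chain `O=[CH:9]COC[NH2:6]`, the two products `O=[C:9]1COC[NH:6]1` and `[H][H]`, and the list of the bonds that change. It had no energy, no distance and no bond order. From the drawing anyone can read the following. N6 and C9 belong to one chain that also holds an ether oxygen, and joining them gives a ring of five atoms. N6-C9 forms and H6-H9 forms, while C9-H9 breaks and N6-H6 breaks. At the saddle point the reacting atoms C9, H9, H6 and N6 make a ring of four atoms.

The forecaster reasoned that a loss of dihydrogen through four centres should be costly, since the two hydrogens would have to come close while each was still partly bound to its heavy atom. It expected some payback from the new bond between carbon and nitrogen, and it thought that the lone pair on nitrogen could begin to give into the aldehyde carbon as the hydrogens left. The forecaster concluded that the barrier should be very high but not extreme. For the geometry, the forecaster argued that C9-H9 would be the most stretched bond, since the hydride-like H9 would have to travel toward H6. It expected N6-H6 to give way more reluctantly and to be stretched somewhat less. The forecaster judged that both breaking bonds would be stretched by a like fraction, and it assumed that the bond between carbon and nitrogen would stand about midway, so it expected a central transition state.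

Now to the optimised structures, starting with geometry. The aldehyde bond to hydrogen starts as C9-H9 measuring 1.12 Å at the reactant end of the path, and the saddle point has C9-H9 measuring 1.58 Å at the transition state. On that distance, the forecast of 1.50 Å for C9-H9 is 0.08 Å shorter than the calculated value and counts as a hit. The amine bond to hydrogen begins as N6-H6 measuring 1.02 Å at the reactant end of the path and appears as N6-H6 measuring 1.30 Å at the transition state. The forecast of 1.35 Å for N6-H6 is 0.05 Å longer than the calculated value and counts as a hit. The two new contacts are found as H6-H9 measuring 1.06 Å and N6-C9 measuring 1.65 Å.

For the energy a convention is needed: unless something else is named, an energy here is an electronic energy at ωB97M-V/def2-TZVP on geometries from B3LYP-D3(BJ)/def2-SVP in the gas phase, and a barrier is counted from the minimum at the reactant end of the path. The climb from the open chain comes out as a barrier in electronic energy above the minimum at the reactant end of the path at ωB97M-V/def2-TZVP//B3LYP-D3(BJ)/def2-SVP in the gas phase that comes to 69.1 kcal/mol. Here the blind forecast of 65.0 kcal/mol for the barrier in electronic energy above the minimum at the reactant end of the path at ωB97M-V/def2-TZVP//B3LYP-D3(BJ)/def2-SVP in the gas phase lies 4.1 kcal/mol under the calculated value.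

What remains is where along the way the saddle point sits. A word on the measure: the charges are IAO charges and the bond orders are of Wiberg's kind, in the IAO basis, at B3LYP-D3(BJ)/def2-SVP. By that measure, on average the four forming and breaking bonds stand at 52% of their change in bond order at the transition state. As for the position, the blind forecast that the transition state would be central holds: the transition state is central.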